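`C1OC[CH2:6][O:8]1`

The forecaster reasoned from a single ring methylene: C6 carries H6a and H6b, and it is bonded to the ring oxygen O8 and to one further ring carbon. The drawn reaction is `C1OC[CH2:6][O:8]1>>C1OC[C-:6]=[O+:8]1.[H][H]`, so the starting ring `[CH2:6]1COC[O:8]1` gives `[C-:6]1=[O+:8]COC1` and `[H][H]`. Both bonds from C6 to hydrogen must go, and the two hydrogens must find each other, with no other atom leaving the ring.

How would that motion look at its highest point? The forecaster pictured one sweep in which C6 would be left divalent. It reasoned that the lone pair on O8 would lean into the vacancy on C6 and soften the cost. The forecaster thought that two strong bonds to hydrogen would be traded for only one new bond and a carbene-like carbon. It reasoned that the ring would add nothing of note to the cost, since the ring bonds to C6 should stay in place. The barrier was therefore expected to stand above the energy of the products.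

On geometry, the forecaster pictured an uneven departure. One hydrogen should already have gone off and come close to its partner, while the other should still be partly bound. The new bond between the hydrogens was expected to be somewhat stretched against the free molecule. C6-H6a was expected to be clearly extended. The forecaster argued that a step costing so much energy should have a transition state that looks like the products.

What has to be known to begin with? Whether the stationary point is a proper saddle, and what moves in it. The optimised structure has a single imaginary frequency of 983i cm-1. Three of the four named atoms, C6, H6a and H6b, make up the ring at that point, and O8 stands outside it.

Next, the distance between the two hydrogens. The reference for it is H6b-H6a at 0.76 Å at the product end of the path. At the saddle point the calculation finds H6b-H6a at 0.96 Å at the transition state. For this distance, the forecast of 1.00 Å for H6b-H6a came out 0.04 Å too long, which counts as a hit.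

Then the bond that was singled out. It begins with C6-H6a at 1.10 Å at the reactant end of the path. The saddle point shows C6-H6a at 1.26 Å at the transition state. The forecast of 1.50 Å for C6-H6a came out 0.24 Å too long.

And the other bond from C6 to hydrogen? It starts with C6-H6b at 1.11 Å at the reactant end of the path, and the two can be set side by side: C6-H6a at the transition state, 1.26 Å, is shorter than C6-H6b, 1.79 Å.

Lengths alone do not say how much bonding is left, and for that a definition is needed: the bond orders are of Wiberg's kind, in the IAO basis and the charges are IAO charges, at B3LYP-D3(BJ)/def2-SVP. In those terms the bond order of C6-H6a at the transition state, 0.56, is larger than that of C6-H6b, 0.48. The new bond has a bond order of 0.38 for H6b-H6a at the transition state. The bond to oxygen, which lies outside the three-atom ring, shows a bond order of 1.24 for C6-O8.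

Does charge move with the hydrogens? H6b carries a charge of 0.12 e on H6b at the reactant end of the path and then a charge of -0.06 e on H6b at the transition state. H6a has a charge of 0.13 e on H6a at the reactant end of the path and a charge of 0.15 e on H6a at the transition state.

How high is the saddle point? A convention comes before any energy: what follows is electronic energy at ωB97M-V/def2-TZVP on geometries from B3LYP-D3(BJ)/def2-SVP in the gas phase wherever nothing else is named, with each barrier counted from the minimum at the reactant end of the path. The products lie at a 69.0 kcal/mol reaction energy in electronic energy between the minima at the two ends of the path at ωB97M-V/def2-TZVP//B3LYP-D3(BJ)/def2-SVP in the gas phase. The climb itself comes out as a barrier in electronic energy above the minimum at the reactant end of the path at ωB97M-V/def2-TZVP//B3LYP-D3(BJ)/def2-SVP in the gas phase that comes to 87.5 kcal/mol. Against that number, the blind forecast of 88.0 kcal/mol for the barrier in electronic energy above the minimum at the reactant end of the path at ωB97M-V/def2-TZVP//B3LYP-D3(BJ)/def2-SVP in the gas phase came out 0.5 kcal/mol too high, which counts as a hit.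

What remains is where on the way from ring to products the saddle point sits. Bond by bond, H6b-H6a has covered 39% of the way to its product bond order at the transition state, and C6-H6a has covered 41% of the way to its product bond order. For the third bond, C6-H6b has covered 49% of the way to its product bond order. As a mean, the three forming and breaking bonds have made 43% of their change in bond order on average. Concerning the course of the path, along the path the bonds change in one stage. On the position of the saddle point, the blind forecast that the transition state would be late does not hold: the transition state is central.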